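Look at the groups first, in `CC(=O)/[CH:1]=[N+:4](/C)[O-:7].C/[CH:5]=[CH:6]/CC#N>>CC(=O)[C@H:1]1[N:4](C)[O:7][C@H:6](CC#N)[C@H:5]1C`. C1 carries an acetyl group and is double-bonded to N4. N4 bears a methyl group and O7, with the formal positive charge on N4 and the formal negative charge on O7. On the other partner, C5 carries a methyl group and C6 a cyanomethyl group.

As drawn, from left to right, this step is a 1,3-dipolar cycloaddition of a nitrone to an alkene.

Which bonds change as drawn? C1-C5 and O7-C6 form, C1-N4 drops to a single bond and C5-C6 drops to a single bond. The product holds a ring of five atoms.

What would a forecaster say from these structures alone? The forecaster reasoned that the acetyl group would pull electron density out of the dipole. It thought that the methylene carbon next to the cyano group would leave the alkene weakly activated. It concluded that this weak activation and the trans alkene would set the height of the barrier. For the energy of the step, the forecaster reasoned that two pi bonds would be traded for two sigma bonds. It expected the weak nitrogen-oxygen single bond and the lost conjugation of the acetyl group to trim the gain. It concluded that the step would be exothermic.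

Now you need numbers. The level is ωB97M-V/def2-TZVP//B3LYP-D3(BJ)/def2-SVP in the gas phase, the energies are given in electronic energy and a barrier is counted from the separated molecules, unless something else is named.

The saddle point stands at a 15.5 kcal/mol barrier at ωB97M-V/def2-TZVP//B3LYP-D3(BJ)/def2-SVP in the gas phase, in electronic energy, above the separated molecules. The blind forecast of 16.0 kcal/mol for the barrier in electronic energy above the separated molecules at ωB97M-V/def2-TZVP//B3LYP-D3(BJ)/def2-SVP in the gas phase proved 0.5 kcal/mol too high, which counts as a hit.

But which barrier do you mean? With zero-point energy you get a 17.1 kcal/mol barrier at ωB97M-V/def2-TZVP//B3LYP-D3(BJ)/def2-SVP in the gas phase, in electronic energy with zero-point energy, above the separated molecules. The enthalpy of activation is the enthalpy of the saddle point minus the enthalpy of the separated molecules, with vibrational and thermal terms included. Here you find a 16.3 kcal/mol barrier at ωB97M-V/def2-TZVP//B3LYP-D3(BJ)/def2-SVP in the gas phase, in enthalpy, above the separated molecules. Free energy brings a 31.0 kcal/mol barrier at ωB97M-V/def2-TZVP//B3LYP-D3(BJ)/def2-SVP in the gas phase, in free energy (harmonic, 1 atm), above the separated molecules. Treating the low modes differently gives a 31.5 kcal/mol barrier at ωB97M-V/def2-TZVP//B3LYP-D3(BJ)/def2-SVP in the gas phase, in free energy (low modes after Grimme, 1 atm), above the separated molecules. And the standard state? The harmonic treatment gives a 29.1 kcal/mol barrier at ωB97M-V/def2-TZVP//B3LYP-D3(BJ)/def2-SVP in the gas phase, in free energy (harmonic, 1 M), above the separated molecules. The low-mode treatment gives a 29.6 kcal/mol barrier at ωB97M-V/def2-TZVP//B3LYP-D3(BJ)/def2-SVP in the gas phase, in free energy (low modes after Grimme, 1 M), above the separated molecules.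

What about the level of theory? Keeping the structures of the saddle point and of the minima on both sides as B3LYP-D3(BJ)/def2-SVP gave them, the barrier in electronic energy above the separated molecules in the gas phase is 9.9 kcal/mol at B3LYP-D3(BJ)/def2-SVP, 21.3 kcal/mol at B3LYP/6-31G(d), 16.0 kcal/mol at B3LYP-D3(BJ)/def2-TZVP, 15.4 kcal/mol at ωB97X-D/6-311+G(d,p) and 15.5 kcal/mol at ωB97M-V/def2-TZVP. Taken one at a time, going from B3LYP-D3(BJ)/def2-SVP to B3LYP/6-31G(d)//B3LYP-D3(BJ)/def2-SVP, in electronic energy in the gas phase, raises the barrier, counted from the separated molecules, by 11.4 kcal/mol. Next, going from B3LYP-D3(BJ)/def2-SVP to B3LYP-D3(BJ)/def2-TZVP//B3LYP-D3(BJ)/def2-SVP, in electronic energy in the gas phase, raises the barrier, counted from the separated molecules, by 6.1 kcal/mol. Then going from B3LYP-D3(BJ)/def2-SVP to ωB97X-D/6-311+G(d,p)//B3LYP-D3(BJ)/def2-SVP, in electronic energy in the gas phase, raises the barrier, counted from the separated molecules, by 5.5 kcal/mol.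

Where does the step lead? The path ends with a -23.3 kcal/mol reaction energy at ωB97M-V/def2-TZVP//B3LYP-D3(BJ)/def2-SVP in the gas phase, in electronic energy, between the minima at the two ends of the path. The geometry's own level gives a -15.3 kcal/mol reaction energy at B3LYP-D3(BJ)/def2-SVP in the gas phase, in electronic energy, between the minima at the two ends of the path. The separated sides show a -32.6 kcal/mol reaction energy at ωB97M-V/def2-TZVP//B3LYP-D3(BJ)/def2-SVP in the gas phase, in electronic energy, between the separate, relaxed molecules of the two sides. The blind forecast of -27.0 kcal/mol for the reaction energy in electronic energy between the separate, relaxed molecules of the two sides at ωB97M-V/def2-TZVP//B3LYP-D3(BJ)/def2-SVP in the gas phase proved 5.6 kcal/mol too high.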